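`C=C[C:1]#[N+:9][O-:7].C/[CH:5]=[N:8]/c1ccc(Cl)cc1`

We change one group and nothing else: the group on C1, a vinyl group in one member and a chloro group in the other. On the left of the board we write the vinyl member, `C=C[C:1]#[N+:9][O-:7].C/[CH:5]=[N:8]/c1ccc(Cl)cc1>>C=C[C:1]1=[N:9][O:7][C@H:5](C)[N:8]1c1ccc(Cl)cc1`, and on the right the chloro member, `Cl[C:1]#[N+:9][O-:7].C/[CH:5]=[N:8]/c1ccc(Cl)cc1>>C[C@H:5]1[O:7][N:9]=[C:1](Cl)[N:8]1c1ccc(Cl)cc1`. The partner `C/C=N/c1ccc(Cl)cc1` is the same on both sides of the board.

Now we read the drawings. C1-N8 forms, O7-C5 forms, and a five-membered ring closes. N8-C5 drops to a single bond, and C1-N9 goes from triple to double as drawn. C1 gains a bond in this step. The group we changed therefore stands directly on a reacting atom, and we have three questions for the calculation. What does the change do to the barrier? What does it do to the new bond at C1? Does anything reach O7-C5, the other new bond?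

We begin with the barrier, and we need our convention on the board: unless something else is named, an energy here is an electronic energy at ωB97M-V/def2-TZVP on geometries from B3LYP-D3(BJ)/def2-SVP in the gas phase, and a barrier is counted from the separated molecules. With that agreed, the calculation tells us that going from the vinyl member to the chloro member lowers the barrier in electronic energy above the separated molecules at ωB97M-V/def2-TZVP//B3LYP-D3(BJ)/def2-SVP in the gas phase by 2.2 kcal/mol, from 7.9 kcal/mol to 5.7 kcal/mol.

Next we look at the two transition states, and for those we fix our terms: by bond order is meant the Wiberg bond order in the IAO basis, by charge the IAO charge, at B3LYP-D3(BJ)/def2-SVP. The group stands on C1. The bond to ask about next is C1-N8. How far has it come in each member? In the optimised structures, the share of its change in bond order that C1-N8 has made at the transition state of the vinyl member, 33%, is larger than that at the transition state of the chloro member, 27%.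

And what do we see at C1 itself, the atom that carries the group? Here the computed charges give us a direct contrast: the charge on C1 at the transition state of the vinyl member, 0.09 e, is more positive than that at the transition state of the chloro member, -0.01 e.

Now we turn to O7-C5 and to the remaining reacting atoms. What do the two members show there? The two members are about the same in the share of its change in bond order that O7-C5 has made, the charge on O7, the charge on N8 and the charge on C5, all at the transition state.

Where on the path do these two structures stand? In the calculation, the transition state is early in both members.

Then we follow each step to its end, `C=CC1=NO[C@H](C)N1c1ccc(Cl)cc1` for the vinyl member and `C[C@H]1ON=C(Cl)N1c1ccc(Cl)cc1` for the chloro member. Setting the two sides of each reaction against each other, we find that the reaction energy in electronic energy between the separate, relaxed molecules of the two sides at ωB97M-V/def2-TZVP//B3LYP-D3(BJ)/def2-SVP in the gas phase for the chloro member, -52.7 kcal/mol, is lower than that for the vinyl member, -44.2 kcal/mol.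

We close on the barriers again, now at the level of the geometries: the barrier in electronic energy above the separated molecules at B3LYP-D3(BJ)/def2-SVP in the gas phase for the chloro member, 1.4 kcal/mol, is lower than that for the vinyl member, 3.9 kcal/mol.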